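Notes to self, two reactions to keep straight. The methoxymethyl member: `N#C[C:1]([CH:6]=[CH2:8])=[CH2:3].COC[CH:9]=[S:2]>>COC[C@@H:9]1[CH2:3][C:1](C#N)=[CH:6][CH2:8][S:2]1`. The cyclopropyl member: `N#C[C:1]([CH:6]=[CH2:8])=[CH2:3].C1CC1[CH:9]=[S:2]>>N#C[C:1]1=[CH:6][CH2:8][S:2][C@@H:9](C2CC2)[CH2:3]1`. Read from left to right, both reactions drawn here are of one class: each is a hetero-Diels-Alder reaction of a diene with a thiocarbonyl compound.

One change separates the two structures: the group on C9 is methoxymethyl in the methoxymethyl member and cyclopropyl in the cyclopropyl member. C9 is itself a reacting atom, one that gains a bond, so the changed group is attached directly to the reacting ring of atoms. Methoxymethyl joins C9 through its methylene carbon; cyclopropyl joins it through a carbon of its three-membered ring.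

The rest is common to both members. The diene is a four-carbon chain running C3, C1, C6, C8, with double bonds C3-C1 and C6-C8 and a cyano group on C1. Its partner is a thiocarbonyl compound with a double bond C9-S2 and one hydrogen on C9. Two bonds form: C3-C9 and C8-S2. C3-C1, C6-C8 and C9-S2 each drop to a single bond, and C1-C6 rises to a double bond. Each product is a ring of six atoms, S2, C9, C3, C1, C6 and C8, with the cyano group on the alkene carbon C1. The varied group stays on C9, a stereocentre bonded to S2 and C3.

For either member a barrier is the height above the separated molecules; the energies at both levels rest on the geometries optimised at B3LYP-D3(BJ)/def2-SVP; the barriers are given in electronic energy, in the gas phase; gaps of 1.0 kcal/mol or less are left uncalled. Each member's transition state is the exo one; the endo paths are not compared here. At M06-2X/def2-TZVP the calculation gives 8.0 kcal/mol for the methoxymethyl member and 11.7 kcal/mol for the cyclopropyl member; the gap is 3.7 kcal/mol, and the lower barrier is the methoxymethyl member's. The methoxymethyl member comes to a barrier of 9.0 kcal/mol at ωB97M-V/def2-TZVP, the cyclopropyl member to one of 12.4 kcal/mol: the methoxymethyl member has the lower barrier, by 3.4 kcal/mol. Going from M06-2X/def2-TZVP to ωB97M-V/def2-TZVP, the barrier of the methoxymethyl member moves by +1.0 kcal/mol, that of the cyclopropyl member by +0.7 kcal/mol; taken as the cyclopropyl member's barrier less the methoxymethyl member's, the gap is +3.7 kcal/mol at M06-2X/def2-TZVP and +3.4 kcal/mol at ωB97M-V/def2-TZVP, a move of 0.3 kcal/mol. With 99 pairs of 135 reactions of this class counted, a gap moves by 0.2 kcal/mol in the median where a barrier moves by 0.7 kcal/mol (sizes alone), and by 0.3 kcal/mol or less in eight pairs of ten; where the gap is called at M06-2X/def2-TZVP, in 68 pairs, the order holds at ωB97M-V/def2-TZVP in 63, turns in none and is too close to call in 5; this pair is among those counted. Where a further pair of the class comes in, the estimate of the gap at ωB97M-V/def2-TZVP is the gap at M06-2X/def2-TZVP, to within 0.3 kcal/mol in eight cases of ten; against a gap's 0.2 kcal/mol, a barrier's own median move is 0.7 kcal/mol: twice as much or more; how true either level is lies outside these numbers. The gap of this pair moves by 0.3 kcal/mol, which lies within the 0.3 kcal/mol that covers eight cases of ten; the order of the two holds, with the methoxymethyl member the lower at M06-2X/def2-TZVP as at ωB97M-V/def2-TZVP.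

How often such an estimate holds was counted on some computed cases of the class; for further cases it may hold less often.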